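`C[C:4](CC(F)F)([CH3:3])[N+:5](C)(C)[O-:6]>>C[C:4](CC(F)F)=[CH2:3].C[N:5](C)[OH:6]`

`C[C:4](CCC#N)([CH3:3])[N+:5](C)(C)[O-:6]>>C[C:4](CCC#N)=[CH2:3].C[N:5](C)[OH:6]`

Read from left to right, both reactions drawn here are of one class: each is a Cope elimination.

What stays the same in both reactions is the working end of the molecule. Each starting material is a tertiary amine oxide: N5 carries a positive charge, O6 a negative one, and N5 also holds two methyl groups and the carbon C4. C4 has no hydrogen on it; it is bonded to N5, to the methyl carbon C3, to a second methyl group and to the methylene that starts the side chain. In the difluoromethyl member and the cyanomethyl member alike, O6 takes H3 from C3. The O6-H3 bond forms, the C3-H3 bond breaks, the C4-N5 bond breaks, and C3-C4 rises to a double bond. The one change between the two molecules is at the end of the side chain. The methylene on C4 carries a difluoromethyl group in the difluoromethyl member and a cyanomethyl group in the cyanomethyl member. That group stands on no reacting atom but on a neighbour of one: a single carbon lies between it and C4. One product is dimethylhydroxylamine, the same for both members. The other is an alkene ending in C3, and it still carries the side chain with its group.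

Each structure is optimised at B3LYP-D3(BJ)/def2-SVP, and the harmonic frequencies are computed on it at the same level; every barrier below is computed at B3LYP-D3(BJ)/def2-SVP in the gas phase; gaps of 1.0 kcal/mol or less are left uncalled; either member's barrier starts from the reactant at its lowest located minimum; a free energy here means 298.15 K and an ideal gas at 1 atm for every molecule.

In electronic energy, the difluoromethyl member has a barrier of 16.9 kcal/mol and the cyanomethyl member one of 18.0 kcal/mol: the difluoromethyl member has the lower barrier, by 1.1 kcal/mol.

The barriers in free energy are 12.5 kcal/mol for the difluoromethyl member and 13.4 kcal/mol for the cyanomethyl member; at 0.9 kcal/mol apart the two are too close to call.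

Going from electronic energy to free energy, the barrier of the difluoromethyl member moves by -4.4 kcal/mol, that of the cyanomethyl member by -4.6 kcal/mol: the gap (the cyanomethyl member's barrier less the difluoromethyl member's) goes from +1.1 kcal/mol to +0.9 kcal/mol and so moves by 0.2 kcal/mol.

For the 65 pairs counted in this class, which 82 reactions make up, the median size of a barrier's move is 4.5 kcal/mol, that of a gap's move 0.9 kcal/mol; 1.5 kcal/mol or less is the move of eight gaps in ten; of the 57 pairs whose gap is called in electronic energy, the order in free energy is the same in 46, the reverse in none and too close to call in 11; this pair is among those counted.

As for a further pair of this class, the estimate of the gap in free energy is the gap in electronic energy, to within 1.5 kcal/mol in eight cases of ten; a single barrier is another matter: its median move, 4.5 kcal/mol, is at least twice the gap's, 0.9 kcal/mol; the 1.5 kcal/mol comes from the spread of the gaps' moves and says nothing of the error of the harmonic treatment.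

For this pair the gap's move is 0.2 kcal/mol: within the 1.5 kcal/mol that covers eight cases of ten; the order of the two is called in electronic energy and too close to call in free energy.

How often such an estimate holds was counted on some computed cases of the class; for further cases it may hold less often.

Outside that comparison, on the same geometries, the more reliable ωB97M-V/def2-TZVP gives electronic barriers of 26.8 kcal/mol for the difluoromethyl member and 27.6 kcal/mol for the cyanomethyl member.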